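`CCN[C:9](O[CH3:7])=[O:8]`

The question is what separates the barrier of the step drawn below in two kinds of calculation on one set of geometries, where that gap stands among the steps of its class, and what allowance it leaves for a next step of the class.

C9 is a carbonyl carbon with three neighbours: O8 by a double bond, a nitrogen that carries an ethyl group and one hydrogen, and an unlabelled oxygen. That oxygen leads on to C7, a methyl carbon with three hydrogens, one of them H7. The reactant is methyl ethylcarbamate, `CCNC(=O)OC`, and the reaction as drawn is `CCN[C:9](O[CH3:7])=[O:8]>>CCN[C@@:9]1([OH:8])O[CH2:7]1`. The steps of its class are taken from two public data sets and computed anew: those in which the same pattern of bonds between the same elements forms, breaks and changes in order.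

The step is a rearrangement of one molecule into one molecule, neutral as drawn on both sides. C7 and C9 are linked through the unlabelled oxygen, and the path from H7 to O8 runs through C7, that oxygen and C9. The C7-H7 bond breaks, and H7 passes to O8, where the new O8-H7 bond forms. The new C9-C7 bond forms, and C9-O8 drops to a single bond. At the saddle point the reacting atoms C7, H7, O8 and C9 form a ring of four atoms. The ethylamino group stays on C9, and the unlabelled oxygen keeps both its bonds. The product, `CCN[C@:9]1([OH:8])[CH2:7]O1`, holds a new three-membered ring of C9, C7 and the unlabelled oxygen; C9 now bears a hydroxyl group beside the ethylamino group, and C7 is a ring methylene carbon.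

Barriers from the minimum at the reactant end of the path, in electronic energy, in the gas phase, on geometries optimised at B3LYP-D3(BJ)/def2-SVP. At B3LYP/def2-SVP this step's barrier is 83.6 kcal/mol, at B3LYP-D3(BJ)/def2-SVP 83.4 kcal/mol: a move by -0.2 kcal/mol. Eight of ten of the 95 steps of its class computed alike show a move between -1.4 kcal/mol and 0.0 kcal/mol, with a median of -0.5 kcal/mol: this step lies inside that span. Between B3LYP/def2-SVP and B3LYP-D3(BJ)/def2-SVP the class's median move is small, -0.5 kcal/mol: on a next step of this class computed alike it is the allowance that counts: 0.9 kcal/mol around the barrier at B3LYP/def2-SVP with the median added, as in eight of ten or more of these steps. For this step the sum is 83.1 kcal/mol and the barrier at B3LYP-D3(BJ)/def2-SVP 83.4 kcal/mol: 0.3 kcal/mol apart, within the allowance; with nothing added the two barriers lie 0.2 kcal/mol apart; this step is itself among the 95 steps counted.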